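`CC[N+:4](=[CH2:9])[O-:6].N#CC[N:1]=[CH2:2]>>CC[N:4]1[CH2:9][N:1](CC#N)[CH2:2][O:6]1`

`CC[N+:4](=[CH2:9])[O-:6].FC(F)(F)[N:1]=[CH2:2]>>CC[N:4]1[CH2:9][N:1](C(F)(F)F)[CH2:2][O:6]1`

One class holds both reactions shown: taken from left to right as drawn, either one is a 1,3-dipolar cycloaddition of a nitrone to an imine.

One swap separates the two: the cyanomethyl member has a cyanomethyl group on N1, and the trifluoromethyl member has a trifluoromethyl group on N1. Note to self, left-hand side of each: two molecules. The nitrone is the same in both members: N4 bears an ethyl group, a double bond to the methylene carbon C9, and O6, with a formal plus charge on N4 and a formal minus charge on O6. Its partner is an imine, with N1 double-bonded to the methylene carbon C2. Right-hand side of each: one molecule, a five-membered ring running N4, C9, N1, C2, O6 and back to N4. Two bonds are new there, C9-N1 and O6-C2. The double bonds are gone: C9-N4 drops to a single bond, and so does N1-C2. The formal charges on N4 and O6 are gone as well. The swapped group sits directly on an atom whose bonds change, on both sides: N1 carries it in the imine and in the ring. In the cyanomethyl group, a methylene carbon stands between N1 and the cyano group. In the trifluoromethyl group, the carbon bearing the three fluorines is bonded to N1 itself.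

Lower means more negative or less positive, and a lower member is named only where the two differ by more than 1.0 kcal/mol; the structures of reactants and products were optimised once, at B3LYP-D3(BJ)/def2-SVP, and their harmonic frequencies come from that level too; right-hand side less left-hand side, taken between the separate, relaxed molecules of the two sides: that is either member's reaction energy; the reaction energies compared come from the single level B3LYP-D3(BJ)/def2-SVP, for the gas phase; the conditions behind a free energy are an ideal gas at 1 atm for each molecule, and 298.15 K; where two molecules become one, the free motion of two is traded for vibration in one, and the entropy so lost puts the reaction energy in free energy above the electronic one. In electronic energy the reaction energy of the cyanomethyl member is -25.6 kcal/mol and that of the trifluoromethyl member -29.0 kcal/mol: a difference of 3.4 kcal/mol, and the trifluoromethyl member lies lower. The cyanomethyl member's reaction energy in free energy amounts to -8.3 kcal/mol, the trifluoromethyl member's to -11.3 kcal/mol; the difference comes to 3.0 kcal/mol, and the lower value belongs to the trifluoromethyl member. The trifluoromethyl member's reaction energy less the cyanomethyl member's equals the energy of an exchange on paper, in which the trifluoromethyl member's reaction runs forwards and the cyanomethyl member's backwards. The step from electronic energy to free energy changes the reaction energy of the cyanomethyl member by +17.3 kcal/mol and that of the trifluoromethyl member by +17.7 kcal/mol; that takes the difference from -3.4 kcal/mol to -3.0 kcal/mol: a change of 0.4 kcal/mol. The count for this class covers 30 pairs built from 44 reactions: by size, reaction energies shift by 17.4 kcal/mol in the median and differences change by 0.3 kcal/mol; eight in ten differences change by no more than 0.9 kcal/mol; for the 23 pairs that can be ranked in electronic energy, the ranking in free energy is the same in 21, reversed in none and too close to call in 2; this pair was itself counted for the class. For a pair of the class that was not counted, the difference in electronic energy is kept as the estimate in free energy, with 0.9 kcal/mol either way covering eight cases out of ten; the lower member stays the lower in 21 of 23 pairs that can be ranked; single reaction energies are shifted at least twice as much, 17.4 kcal/mol against 0.3 kcal/mol in the median; whether the harmonic treatment is right in itself, these counts do not say. In this pair the difference changes by 0.4 kcal/mol, within the rule's 0.9 kcal/mol; and the trifluoromethyl member keeps the lower reaction energy from electronic energy to free energy.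

How often such an estimate holds was counted on some computed cases of the class; for further cases it may hold less often.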